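A: Start with the groups on the reacting atoms in `CCO[C:8](=O)[O:7]/[CH:1]=[CH:2]\[CH:5]=[N:4]\C>>CCO[C:8](=O)[N:4](C)/[CH:5]=[CH:2]\[CH:1]=[O:7]`. On the left, C8 is the carbonyl carbon of a carbonate: it bears an ethoxy group, a doubly bonded oxygen and O7.

B: What is O7 joined to on its other side?

A: O7 is joined to C1, and C1 is doubly bonded to C2. C2 is joined to C5, and C5 is doubly bonded to N4, the imine nitrogen, which bears a methyl group. Each of C1, C2 and C5 carries one hydrogen.

B: So the left side has an enol carbonate at one end of the chain and an imine at the other. What stands on the right?

A: On the right, C8 sits on N4, with the ethoxy group and the doubly bonded oxygen still on C8. N4 keeps its methyl group, and O7 is now the aldehyde oxygen on C1.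

B: Then the ethoxycarbonyl group has passed from oxygen to nitrogen. Is the new end a carbamate?

A: Yes. C8 bears the ethoxy group, the doubly bonded oxygen and N4, and N4 also carries the chain. Both sides hold the same atoms, so the step is an isomerisation.

B: Where are the double bonds of the chain on each side?

A: On the left they are C1-C2 and C5-N4. On the right they are O7-C1 and C2-C5. The C1-C2 double bond on the left is drawn with O7 and C5 on the same side.

B: Each number in a solvent rests on single points at the gas-phase geometries, in electronic energy at B3LYP-D3(BJ)/def2-SVP, and is set against the gas phase; the barrier is counted from the minimum at the reactant end of the path; up to 0.5 kcal/mol counts as about the same.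

A: The calculation gives a barrier of 9.3 kcal/mol in the gas phase.

B: The conductor-like model lowers the barrier by 1.9 kcal/mol in acetonitrile and lowers it by 1.0 kcal/mol in toluene.

A: SMD lowers the barrier by 2.0 kcal/mol in acetonitrile and lowers it by 1.2 kcal/mol in toluene.

B: The conductor-like model and SMD lie within 0.5 kcal/mol of each other in the barrier, for each solvent.

A: The charges are IAO charges.

B: The labelled atoms are C8, the carbonyl carbon of the ethoxycarbonyl group, O7, the oxygen on C1, N4, the imine nitrogen, and the chain carbons C1, C2 and C5; N4-C8 forms, O7-C8 breaks, C5-C2 and C1-O7 each rise to a double bond, and N4-C5 and C2-C1 each drop to a single bond.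

A: Signs aside, the labelled atoms bear about as much charge at the transition state as at the reactant end of the path.

B: In every 100 steps computed alike whose labelled atoms bear about as much charge, signs aside, at the transition state, acetonitrile in the conductor-like model lowers the barrier in 51, raises it in 16 and leaves it about the same in 33: this step belongs to the 51 with the lower barrier; in SMD acetonitrile lowers this step's barrier.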